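The question is how high the barrier of this step is, and which number that barrier takes as the kind of energy and the level of theory change.

In the ring of `COC(=O)[c:6]1[n:2][n:4][c:3](C(=O)OC)[n:11][n:10]1`, C3 and C6 each carry an ester group. C6 is bonded to N2 and N10, and C3 is bonded to N4 and N11. The ring nitrogens carry no substituents. In `[C-:1]#[N+:7]C`, the terminal carbon C1 has a formal negative charge and is bonded to N7, which has a formal positive charge and bears the methyl group. The reaction as drawn is `C[N+:7]#[C-:1].COC(=O)[c:6]1[n:2][n:4][c:3](C(=O)OC)[n:11][n:10]1>>COC(=O)[C@@:6]12[C:1](=[N:7]C)[C@@:3](C(=O)OC)([N:4]=[N:2]1)[N:11]=[N:10]2`.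

As drawn, from left to right, this step is a [4+1] cycloaddition of an isocyanide to a 1,2,4,5-tetrazine.

C1 ends up bonded to both ring carbons, as C1-C6 and C1-C3 form. N10-N11 and N4-N2 each rise to a double bond. C6-N2, C6-N10, C3-N4 and N11-C3 drop to single bonds. C1-N7 is drawn as a double bond in the product. How high is the saddle point between these two ends, and how far does its number depend on the way it is counted?

The level is ωB97M-V/def2-TZVP//B3LYP-D3(BJ)/def2-SVP in the gas phase and the energies are given in electronic energy, unless something else is named; a barrier is counted from the separated molecules. On that footing, the calculation places the step at a barrier in electronic energy above the separated molecules at ωB97M-V/def2-TZVP//B3LYP-D3(BJ)/def2-SVP in the gas phase that comes to 10.9 kcal/mol.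

Zero-point energy is the vibrational energy that a molecule keeps even in its lowest vibrational state. With this term included, the step has a barrier in electronic energy with zero-point energy above the separated molecules at ωB97M-V/def2-TZVP//B3LYP-D3(BJ)/def2-SVP in the gas phase that comes to 11.9 kcal/mol. For the enthalpy, the computed value is a barrier in enthalpy above the separated molecules at ωB97M-V/def2-TZVP//B3LYP-D3(BJ)/def2-SVP in the gas phase that comes to 11.4 kcal/mol. Free energy comes next, and here the saddle point stands at a barrier in free energy (harmonic, 1 atm) above the separated molecules at ωB97M-V/def2-TZVP//B3LYP-D3(BJ)/def2-SVP in the gas phase that comes to 22.7 kcal/mol. The treatment of the low modes brings a barrier in free energy (low modes after Grimme, 1 atm) above the separated molecules at ωB97M-V/def2-TZVP//B3LYP-D3(BJ)/def2-SVP in the gas phase that comes to 23.4 kcal/mol. The standard state remains to be changed. The harmonic treatment then has a barrier in free energy (harmonic, 1 M) above the separated molecules at ωB97M-V/def2-TZVP//B3LYP-D3(BJ)/def2-SVP in the gas phase that comes to 20.8 kcal/mol. The low-mode treatment has a barrier in free energy (low modes after Grimme, 1 M) above the separated molecules at ωB97M-V/def2-TZVP//B3LYP-D3(BJ)/def2-SVP in the gas phase that comes to 21.5 kcal/mol.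

Now the level of theory, with the geometries left untouched. With the saddle point and the minima on both sides kept as optimised at B3LYP-D3(BJ)/def2-SVP, the barrier in electronic energy above the separated molecules in the gas phase comes to 6.5 kcal/mol at B3LYP-D3(BJ)/def2-SVP, 5.8 kcal/mol at B3LYP-D3(BJ)/6-31G(d), 9.4 kcal/mol at M06-2X/6-311+G(d,p) and 10.9 kcal/mol at ωB97M-V/def2-TZVP. Two comparisons with the level of the geometries complete the account. Set against B3LYP-D3(BJ)/def2-SVP, B3LYP-D3(BJ)/6-31G(d)//B3LYP-D3(BJ)/def2-SVP moves the barrier, counted from the separated molecules, by 0.7 kcal/mol, which counts as about the same, both in electronic energy in the gas phase. Set against B3LYP-D3(BJ)/def2-SVP, M06-2X/6-311+G(d,p)//B3LYP-D3(BJ)/def2-SVP raises the barrier, counted from the separated molecules, by 2.9 kcal/mol, both in electronic energy in the gas phase.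

Where does the step lead? The calculation finds a reaction energy of -2.2 kcal/mol in electronic energy between the minima at the two ends of the path at ωB97M-V/def2-TZVP//B3LYP-D3(BJ)/def2-SVP in the gas phase. The geometry's own level has a reaction energy of -0.2 kcal/mol in electronic energy between the minima at the two ends of the path at B3LYP-D3(BJ)/def2-SVP in the gas phase.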